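Look first at the one position that varies: the group on the methylene carbon of the alkyne partner. Four groups are tried there, and you will meet them in this order: oxazol-2-yl, 3-pyridyl, ethoxycarbonyl and 4-methylphenyl. The azide partner stays the same throughout, and with its labels it is `N#CC[N:5]=[N+:1]=[N-:6]`. Take the oxazol-2-yl member as your model, drawn here as a whole: `N#CC[N:5]=[N+:1]=[N-:6].c1coc(C[C:3]#[CH:4])n1>>N#CC[n:5]1[n:1][n:6][cH:4][c:3]1Cc1ncco1`.

What can you read from that drawing? In the azide as drawn, N1 carries the formal plus charge and N6 the formal minus. N5 is the nitrogen bonded to the methylene that bears the cyano group. C3 is the inner alkyne carbon, and C4 is the alkyne carbon that bears hydrogen. N5-C3 forms and N6-C4 forms, so two new bonds close a ring of five atoms: N5, N1, N6, C4 and C3. C3-C4, a triple bond in the alkyne, ends up as a bond of that ring. The same two bonds form in all four members.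

Where does the change sit? One methylene carbon stands between the varied group and C3, so the variation touches none of the reacting atoms directly. In each product C3 is bonded to N5 and also to that methylene.

How do the members group as drawn? Three of them carry a ring joined through a ring carbon. In `C#CCc1ncco1` it is a five-membered ring, and the carbon joined to the methylene lies between oxygen and nitrogen. In `C#CCc1cccnc1` it is a six-membered ring with one nitrogen, and in `C#CCc1ccc(C)cc1` a six-membered ring of carbon alone with a methyl group opposite the point of attachment. The fourth, `C#CCC(=O)OCC`, has its methylene bonded to the carbonyl carbon of an ester group.

So two things are open. How high is the barrier in each member, and what else changes from member to member along with it?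

Before any barrier, take the convention: energies are given in electronic energy at ωB97M-V/def2-TZVP//B3LYP-D3(BJ)/def2-SVP in the gas phase and a barrier is counted from the complex of the two partners, unless something else is named. Start with the two rings that hold nitrogen, where the barrier in electronic energy above the complex of the two partners at ωB97M-V/def2-TZVP//B3LYP-D3(BJ)/def2-SVP in the gas phase for the 3-pyridyl member, 23.7 kcal/mol, is higher than that for the oxazol-2-yl member, 22.6 kcal/mol. Now put the other two members side by side: the barrier in electronic energy above the complex of the two partners at ωB97M-V/def2-TZVP//B3LYP-D3(BJ)/def2-SVP in the gas phase for the ethoxycarbonyl member, 23.1 kcal/mol, and that for the 4-methylphenyl member, 23.5 kcal/mol, are about the same. Over all four members the calculation arrives at a range of 1.1 kcal/mol between the lowest and the highest value of the barrier in electronic energy above the complex of the two partners at ωB97M-V/def2-TZVP//B3LYP-D3(BJ)/def2-SVP in the gas phase in the series.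

What about the energy between the two ends of the path? Take the reaction energies next. In rising order of the reaction energy in electronic energy between the minima at the two ends of the path at ωB97M-V/def2-TZVP//B3LYP-D3(BJ)/def2-SVP in the gas phase: the ethoxycarbonyl member, -70.4 kcal/mol, and the oxazol-2-yl member, -70.4 kcal/mol, about the same; the 4-methylphenyl member, -67.9 kcal/mol, and the 3-pyridyl member, -67.2 kcal/mol, about the same.

Now go to the transition state itself, and fix the terms you will need there: the charges are IAO charges and the bond orders are of Wiberg's kind, in the IAO basis, at B3LYP-D3(BJ)/def2-SVP. Where on the path does that point stand? The transition state is early in all four members. How far have the new bonds come in each member? The two forming bonds have made 22% of their change in bond order on average at the transition state of the oxazol-2-yl member, and the two forming bonds have made 23% of their change in bond order on average at the transition state of the 3-pyridyl member. Likewise, the two forming bonds have made 22% of their change in bond order on average at the transition state of the ethoxycarbonyl member, and the two forming bonds have made 23% of their change in bond order on average at the transition state of the 4-methylphenyl member.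

Ask next about one distance, the new bond at the alkyne carbon that bears hydrogen. The optimised structures have N6-C4 at 2.15 Å at the transition state of the oxazol-2-yl member and N6-C4 at 2.08 Å at the transition state of the 3-pyridyl member. Beside them stand N6-C4 at 2.11 Å at the transition state of the ethoxycarbonyl member and N6-C4 at 2.07 Å at the transition state of the 4-methylphenyl member.

And the charge on the reacting atom bonded to the methylene? You find 0.00 e on C3 at the transition state of the oxazol-2-yl member and 0.01 e on C3 at the transition state of the 3-pyridyl member. Then come 0.01 e on C3 at the transition state of the ethoxycarbonyl member and 0.02 e on C3 at the transition state of the 4-methylphenyl member.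

One question remains: how evenly do the two new bonds change? The calculation has a synchronicity of 0.86 at the transition state of the 3-pyridyl member, a synchronicity of 0.90 at the transition state of the ethoxycarbonyl member and a synchronicity of 0.85 at the transition state of the 4-methylphenyl member. The oxazol-2-yl ring brings a synchronicity of 0.94 at the transition state of the oxazol-2-yl member, and N6-C4 and N5-C3 are about equally far along at the transition state of the oxazol-2-yl member.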